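Student: Starting from `C1COC(/[CH:2]=[S+:9]/[O-:1])O1.CC(C)(C)[C:4]#[CH:3]>>CC(C)(C)[C:4]1=[CH:3][O:1][S:9][C@@H:2]1C1OCCO1`, how high is the barrier, how long are the two forming bonds at the transition state, and what does that transition state look like?

Tutor: On seeing the structures, the forecaster pictured the tert-butyl group on C4 and the acetal ring on C2 meeting head-on as the bond between those two carbons grew. Before following that thought, let us read the drawing slowly.

As drawn, from left to right, this step is a 1,3-dipolar cycloaddition of a sulfine (a thiocarbonyl oxide) to an alkyne.

Partner A is `[O-:1]/[S+:9]=[CH:2]/C1OCCO1`, which bears O1, C2 and S9, and partner B is `[CH:3]#[C:4]C(C)(C)C`, which bears C3 and C4.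

In partner A, S9 sits between C2 and O1, with a formal plus charge on sulfur and a formal minus charge on oxygen. In partner B, C3 is the terminal carbon with its hydrogen, and C4 carries the tert-butyl group. Two bonds form, C2-C4 and O1-C3, and C2-S9 drops to a single bond. The product has a five-membered ring of C2, S9, O1, C3 and C4, and a double bond joins C3 and C4 in it.

Now back to the forecaster's line of thought. The forecaster reasoned that C2-C4 should stay long at the transition state, while O1 should close more readily on the terminal carbon C3. It also reasoned that oxygen would form inherently shorter bonds than carbon, so O1-C3 should be the shorter of the two forming distances. The forecaster judged that neither partner would be strongly polarized. It concluded that the transition state should be central. The forecaster reasoned that the contact at C2-C4 should raise the barrier somewhat above that of an ordinary addition to an alkyne.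

With that in mind, we can turn to the calculation and take one question at a time. In the calculation, the path has a single stage. The optimised structure has a C2-C4 distance of 2.33 Å at the transition state. The forecast of 2.28 Å for C2-C4 was 0.05 Å too short, which counts as a hit. The second forming bond comes out with an O1-C3 distance of 2.07 Å. The forecast of 2.08 Å for O1-C3 was 0.01 Å too long, which counts as a hit. The ring then closes, with a C2-C4 distance of 1.52 Å at the product end of the path and an O1-C3 distance of 1.35 Å.

How far have the bonds come at the saddle point? Here the bond orders are of Wiberg's kind, in the IAO basis and the charges are IAO charges, at B3LYP-D3(BJ)/def2-SVP. The computed structure shows C2-C4 with a bond order of 0.33 at the transition state and O1-C3 with a bond order of 0.34. Among the bonds already present in the partners, we find C2-S9 with a bond order of 1.35, C4-C3 with a bond order of 2.47 and O1-S9 with a bond order of 1.15. C2-C4 has made 32% of its change in bond order, and O1-C3 has made 31% of its change in bond order. At the transition state, C2-C4 and O1-C3 are about equally far along, with a synchronicity of 0.98 at the transition state. The two forming bonds have made 32% of their change in bond order on average at the transition state. The blind forecast that the transition state would be central does not hold: this is an early transition state.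

Charge moves between the two molecules as well. Partner B has given up 0.05 e of charge at the transition state, and partner A has taken up 0.05 e of charge at the transition state.

That leaves the energies, so we need to fix what they mean. Unless something else is named, an energy here is an electronic energy at ωB97M-V/def2-TZVP on geometries from B3LYP-D3(BJ)/def2-SVP in the gas phase, and a barrier is counted from the separated molecules. For the whole step, the calculation gives a -53.0 kcal/mol reaction energy in electronic energy between the separate, relaxed molecules of the two sides at ωB97M-V/def2-TZVP//B3LYP-D3(BJ)/def2-SVP in the gas phase.

The climb itself can be split into the cost of distorting each partner and the interaction of the distorted pair. The 11.5 kcal/mol of electronic energy to distort partner A, the 13.7 kcal/mol of electronic energy to distort partner B and the electronic interaction energy of -11.7 kcal/mol between them add up to the barrier of 13.5 kcal/mol in electronic energy above the separated molecules at B3LYP-D3(BJ)/def2-SVP in the gas phase. Of the two distortions, the electronic distortion energy of partner A at B3LYP-D3(BJ)/def2-SVP in the gas phase, 11.5 kcal/mol, is smaller than that of partner B, 13.7 kcal/mol.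

Across the saddle point, the step faces a 25.1 kcal/mol barrier in electronic energy above the separated molecules at ωB97M-V/def2-TZVP//B3LYP-D3(BJ)/def2-SVP in the gas phase. The blind forecast of 16.0 kcal/mol for the barrier in electronic energy above the separated molecules at ωB97M-V/def2-TZVP//B3LYP-D3(BJ)/def2-SVP in the gas phase was 9.1 kcal/mol too low.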